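Begin with the drawing: `c12c([C@]3(CCCN3CCC)c3n4ccnc4[c:9]([O-:2])nc-23)cccc1.Fc1ccc([CH2:5][Br:6])cc1>>[O:2]([c:9]1c2n(c3[C@@]4(c5ccccc5-c3n1)N(CCC)CCC4)ccn2)[CH2:5]c1ccc(F)cc1.[Br-:6]`. What sits on the reacting atoms? In the substrate, O2 bears the formal negative charge and is bonded to C9, a ring carbon with a ring nitrogen beside it. In the fluorobenzyl bromide, C5 is a methylene carbon bonded to Br6 and to a benzene ring that has fluorine in the para position. What must change? The O2-C5 bond forms and the C5-Br6 bond breaks. As drawn, the step is a substitution of halide by an aryloxide.

What could be said before any calculation? The forecaster reasoned that an oxyanion should be reactive and bromide a good leaving group. It thought the ring on C5 should help by conjugating with the partly vacant carbon orbital. The forecaster argued that the charge on O2 would spread through C9 into the ring. That spreading should make O2 a weaker nucleophile than a simple alkoxide. The forecaster expected a barrier set by these opposing effects. The forecaster pictured a transition state in which O2-C5 would remain long and C5-Br6 would be stretched.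

What has to be known about that structure? The distances come first. The optimised structure has 2.00 Å for O2-C5 and 2.56 Å for C5-Br6 in the transition state. For scale, the two bonds measure C5-Br6 at 1.98 Å at the start of the path and O2-C5 at 1.45 Å at the product end. The blind guess of 2.03 Å for O2-C5 at the transition state ended up 0.03 Å too long. For the breaking bond, the forecast of 2.33 Å for C5-Br6 turned out 0.23 Å too short. Do the three atoms line up? The geometry has an angle O2-C5-Br6 of 164° in the transition state.

A distance is one measure; what of the bonding itself? GFN2-xTB yielded charges and Wiberg bond orders. The calculation assigns an O2-C5 bond order of 0.32 at the saddle point and a C5-Br6 bond order of 0.43, with a C9-O2 bond order of 1.36. Which partner gives electrons? The substrate has given up charge at the saddle point, and the fluorobenzyl bromide has taken up charge at the transition state.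

One question remains: how high is the step? The source of structures and energies is a neural network potential named OrbMol v2. The zero is the two partners' complex, in gas-phase electronic energy, if nothing else is said. For this step the computation finds a barrier of 18.2 kcal/mol. The blind guess of 11.0 kcal/mol for the barrier was 7.2 kcal/mol too low. The path was traced from one starting conformer. The potential imitates ωB97M-V in def2-TZVPD.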